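`COC(=O)[CH:2]=[N+:4]=[N-:1].COC(=O)C[C:6]#[CH:7]>>COC(=O)C[C:6]1=[CH:7][N:1]=[N:4][C@@H:2]1C(=O)OC`

`CC(=O)[CH:2]=[N+:4]=[N-:1].COC(=O)C[C:6]#[CH:7]>>COC(=O)C[C:6]1=[CH:7][N:1]=[N:4][C@H:2]1C(C)=O`

The two reactions shown share their class: either one, taken from left to right as drawn, is a 1,3-dipolar cycloaddition of a diazo compound to an alkyne.

The alkyne on the left-hand side is the same in both reactions: C6 and C7 share the triple bond, C7 is the terminal carbon with its hydrogen, and C6 carries a methylene group that leads on to a methyl ester. Beside it stands a diazo compound, with C2 double-bonded to N4 and N4 double-bonded to N1. On the right-hand side each reaction has a single molecule, built on a five-membered ring of C2, N4, N1, C7 and C6. Two bonds form, C2-C6 and N1-C7. C2-N4 drops to a single bond and C6-C7 drops to a double bond; no bond is gone outright. The changed group sits directly on C2, one of the atoms whose bonds change: the methoxycarbonyl member has a methoxycarbonyl group there, the acetyl member an acetyl group. On the left-hand side that group is joined to the diazo carbon, and on the right-hand side to the ring carbon between N4 and C6. Each group is attached through its carbonyl carbon, and the atoms that differ, a methoxy group in one member and a methyl group in the other, stand one atom on from C2.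

Gas phase and electronic energy are common to the four reaction energies; a reaction energy is, for both members, the difference between the separate, relaxed molecules of the two sides, left-hand side subtracted from right-hand side; lower means more negative or less positive, and a lower member is named only where the two differ by more than 1.0 kcal/mol; the structures of reactants and products were optimised once, at B3LYP-D3(BJ)/def2-SVP, and both levels use them.

Taken at B3LYP/def2-SVP, the reaction energy is -43.1 kcal/mol in the methoxycarbonyl member's case and -44.8 kcal/mol in the acetyl member's: a difference of 1.7 kcal/mol, and the acetyl member lies lower.

At B3LYP-D3(BJ)/def2-SVP the methoxycarbonyl member shows a reaction energy of -50.3 kcal/mol, the acetyl member one of -52.0 kcal/mol: the acetyl member is lower in reaction energy by 1.7 kcal/mol.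

The difference, the acetyl member's reaction energy less the methoxycarbonyl member's, is what a formal exchange would cost or give: the acetyl member's reaction forwards together with the methoxycarbonyl member's backwards.

As the level changes, the methoxycarbonyl member's reaction energy shifts by -7.2 kcal/mol, the acetyl member's by -7.2 kcal/mol; the difference is -1.7 kcal/mol both times: unchanged to the tenth.

For this class the count runs over 329 pairs, which draw on 315 reactions: a pair's difference changes by a median of 0.7 kcal/mol, against 6.8 kcal/mol for a reaction energy alone, both as sizes; in eight pairs out of ten the change is 1.7 kcal/mol or less; of 241 pairs with a lower member at B3LYP/def2-SVP, that member is still the lower at B3LYP-D3(BJ)/def2-SVP in 218, the other one in 5, and the call is too close in 18; this pair was itself counted.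

For a pair of the class that was not counted, carry the difference at B3LYP/def2-SVP over unchanged; eight times out of ten the difference at B3LYP-D3(BJ)/def2-SVP lies within 1.7 kcal/mol of that; the lower member stays the lower in 218 of 241 pairs that can be ranked; single reaction energies are shifted at least twice as much, 6.8 kcal/mol against 0.7 kcal/mol in the median; the counts compare one setting with the other and give no verdict on either level.

The rule holds exactly here: the difference is the same to the tenth at both settings; the acetyl member stays the lower member, at B3LYP/def2-SVP and at B3LYP-D3(BJ)/def2-SVP.

How often such an estimate holds was counted on some computed cases of the class; for further cases it may hold less often.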